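`[CH:1]#[N+:9][S-:3].C[C:6](C)=[CH:4]C1CC1>>C[C:6]1(C)[CH:1]=[N:9][S:3][C@H:4]1C1CC1`

`C[C:1]#[N+:9][S-:3].C[C:6](C)=[CH:4]C1CC1>>C[C:1]1=[N:9][S:3][C@@H:4](C2CC2)[C:6]1(C)C`

One class holds both reactions shown: taken from left to right as drawn, either one is a 1,3-dipolar cycloaddition of a nitrile sulfide to an alkene.

One group separates the two reactions: C1 of the nitrile sulfide carries a hydrogen in the hydrogen member and a methyl group in the methyl member. On the left-hand side of each stand two separate molecules. One is that nitrile sulfide, with C1 triply bonded to N9 and N9 joined to S3. The other is an alkene, the same in both members: C6 carries two methyl groups, and C4, double-bonded to C6, carries a hydrogen and a cyclopropyl ring. N9 has a formal plus charge and S3 a formal minus charge. On the right-hand side of each stands one neutral molecule with a five-membered ring, which holds one sulfur and one nitrogen. Two bonds are new in both members: C1-C6 forms and S3-C4 forms. C6-C4 drops to a single bond. C1-N9, drawn triple on the left, is drawn double on the right. No pair of atoms bonded on the left is apart on the right. The changed group is on C1 on both sides, directly on an atom whose bonds change: on the left at the end of the nitrile sulfide, on the right on the ring carbon that holds C1-N9 and C1-C6.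

The four reaction energies are electronic energies, computed for the gas phase; a difference of 1.0 kcal/mol or less is too close to call; above that, the lower reaction energy is the more negative or less positive one; structures are not part of the comparison: reactants and products are those optimised at B3LYP-D3(BJ)/def2-SVP for both levels; for both members the reaction energy is taken between the separate, relaxed molecules of the two sides, right-hand side less left-hand side.

At B3LYP-D3(BJ)/def2-SVP, -44.1 kcal/mol is computed as the reaction energy of the hydrogen member, -41.1 kcal/mol as that of the methyl member; the difference comes to 3.0 kcal/mol, and the lower value belongs to the hydrogen member.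

The reaction energies at ωB97M-V/def2-TZVP are -52.1 kcal/mol (the hydrogen member) and -49.4 kcal/mol (the methyl member), so that the hydrogen member lies 2.7 kcal/mol lower.

Run the methyl member's reaction forwards and the hydrogen member's backwards, on paper: the energy of that exchange is the methyl member's reaction energy less the hydrogen member's.

Putting ωB97M-V/def2-TZVP in place of B3LYP-D3(BJ)/def2-SVP shifts the hydrogen member's reaction energy by -8.0 kcal/mol and the methyl member's by -8.3 kcal/mol; the difference between the two changes by 0.3 kcal/mol, from +3.0 kcal/mol to +2.7 kcal/mol.

For 1,131 pairs from 621 reactions of the class, by size, reaction energies shift by 7.4 kcal/mol in the median and differences change by 0.5 kcal/mol; eight in ten differences change by no more than 1.1 kcal/mol; of 879 pairs with a lower member at B3LYP-D3(BJ)/def2-SVP, that member is still the lower at ωB97M-V/def2-TZVP in 798, the other one in none, and the call is too close in 81; this pair is part of that count.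

For a pair of the class that was not counted, the difference at B3LYP-D3(BJ)/def2-SVP serves as the estimate at ωB97M-V/def2-TZVP, to within 1.1 kcal/mol eight times out of ten; of the 879 ranked pairs the ranking survives in 798; single reaction energies are shifted at least twice as much, 7.4 kcal/mol against 0.5 kcal/mol in the median; agreement between the two settings is counted; the accuracy of either level is a separate matter.

The rule, applied to this pair, misses by 0.3 kcal/mol, within the 1.1 kcal/mol allowed; the hydrogen member stays the lower member, at B3LYP-D3(BJ)/def2-SVP and at ωB97M-V/def2-TZVP.

How often such an estimate holds was counted on some computed cases of the class; for further cases it may hold less often.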